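The question is how the reaction `N#CC[C:8](/[CH:3]=[CH:6]/CCCC[CH:9]=[CH2:5])=[CH2:2]>>N#CC[C:8]1=[CH:3][C@H:6]2CCCC[C@@H:9]2[CH2:5][CH2:2]1` runs from one end of its path to the other, and how high its barrier is.

C8 carries the cyanomethyl group, is double-bonded to the methylene end C2 and is singly bonded to C3. C3 is double-bonded to C6, and C6 carries a chain of four methylene groups that ends at C9. C9 is double-bonded to the methylene end C5. Reading the two sides of the arrow, C6-C9 forms and C2-C5 forms. C3-C8 rises to a double bond, while C6-C3, C8-C2 and C9-C5 each drop to a single bond. The product holds two six-membered rings that share a bond.

The step drawn here, read from left to right, is an intramolecular Diels-Alder reaction.

The forecaster reasoned that the cyano group stood one saturated carbon away from the diene and could not conjugate with it. It thought the alkene C9-C5 was plain as well, and it expected a barrier like that of an unactivated tethered cycloaddition. The forecaster expected the tether to lower that barrier somewhat. The forecaster expected C6-C9 to change before C2-C5 because the chain should bring C6 and C9 close. The forecaster reasoned that the step would release much energy, and it judged the transition state central. The forecaster pictured both bonds forming around one saddle point with no intermediate, so it concluded that the path would run in one stage.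

In what follows, unless something else is named, barriers are counted from the minimum at the reactant end of the path and given in electronic energy, in the gas phase, at B3LYP-D3(BJ)/def2-SVP. Bond orders are Wiberg bond orders in the IAO basis and charges are IAO charges.

Where does the transition state lie? 44% of the stretch of the path in which the bonds change lies before the transition state. The atoms to watch there are C6 and C9, and C2 and C5. At 44% of the stretch of the path in which the bonds change, the electronic energy at B3LYP-D3(BJ)/def2-SVP in the gas phase is 17.8 kcal/mol above the minimum at the reactant end of the path, with C6-C9 at 2.34 Å (bond order 0.30), C2-C5 at 2.24 Å (0.36). The blind forecast that the transition state would be central does not hold: the two forming bonds have made 33% of their change in bond order at the transition state, on average: by that measure (under 40% early, over 60% late) it is early; where it lies on the way, in per cent of the stretch, is another measure.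

How far along the stretch does each forming bond reach its midpoint? C6-C9 is half changed at 56% of the stretch of the path in which the bonds change, and C2-C5 is half changed at 52% of that stretch. The blind forecast that C6-C9 would change before C2-C5 along the path has the numbers leaning against it: they put C2-C5 ahead, though not by enough on every measure for a firm call. The forecast that the path would run in one stage holds: along the path the bonds change in one stage.

How high is the barrier? The climb comes out as a 24.2 kcal/mol barrier at ωB97M-V/def2-TZVP//B3LYP-D3(BJ)/def2-SVP in the gas phase, in electronic energy, above the minimum at the reactant end of the path. Beside it stands a 17.8 kcal/mol barrier at B3LYP-D3(BJ)/def2-SVP in the gas phase, in electronic energy, above the minimum at the reactant end of the path. The blind forecast of 24.0 kcal/mol for the barrier in electronic energy above the minimum at the reactant end of the path at B3LYP-D3(BJ)/def2-SVP in the gas phase came out 6.2 kcal/mol too high.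

Past the saddle point, C6-C9 and C2-C5 are the bonds to read again. At 76% of the stretch of the path in which the bonds change, the electronic energy at B3LYP-D3(BJ)/def2-SVP in the gas phase is 2.4 kcal/mol below the minimum at the reactant end of the path, with C6-C9 at 2.00 Å (bond order 0.76), C2-C5 at 1.84 Å (0.85). The point at 76% of that stretch is not the path's end: its energy stands 42.5 kcal/mol above the minimum at the product end of the path. The calculation gives the step a -44.9 kcal/mol reaction energy at B3LYP-D3(BJ)/def2-SVP in the gas phase, in electronic energy, between the minima at the two ends of the path.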